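Take the drawing first: `C/[C:5](C1CCCC1)=[S+:9]\[O-:7].CC(=O)[C:8]#[CH:6]>>CC(=O)[C:8]1=[CH:6][O:7][S:9][C@:5]1(C)C1CCCC1`. C5 carries a methyl group and a cyclopentyl ring, and it is double-bonded to S9. S9 bears the positive charge and holds O7, which bears the negative one. In the alkyne, C8 carries an acetyl group, and C6 is the terminal carbon with its hydrogen.

As drawn, from left to right, this step is a 1,3-dipolar cycloaddition of a sulfine (a thiocarbonyl oxide) to an alkyne.

Which bonds does the drawing ask for? Two bonds form: C5-C8 joins the sulfine carbon to the alkyne carbon with the acetyl group, and O7-C6 joins the oxygen to the terminal carbon. C5-S9 drops to a single bond, and C8-C6 ends as a double bond.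

What structures do the energies rest on? At the saddle point the reacting atoms form a ring of five atoms. That saddle point and the minima on both sides were optimised at B3LYP-D3(BJ)/def2-SVP in gas phase, and each other level in this text is a single point on those structures.

What does a change of level do to the barrier of this one saddle point? The level is B3LYP-D3(BJ)/def2-SVP in the gas phase and the energies are given in electronic energy, unless something else is named; a barrier is counted from the separated molecules. Take the basis set of the geometry's level first, now with a different method: going from B3LYP-D3(BJ)/def2-SVP to ωB97X-D/def2-SVP//B3LYP-D3(BJ)/def2-SVP, in electronic energy in the gas phase, raises the barrier, counted from the separated molecules, by 5.2 kcal/mol. A new basis set comes next: going from B3LYP-D3(BJ)/def2-SVP to ωB97X-D/def2-TZVP//B3LYP-D3(BJ)/def2-SVP, in electronic energy in the gas phase, raises the barrier, counted from the separated molecules, by 14.7 kcal/mol. The remaining level has a basis set of its own: going from B3LYP-D3(BJ)/def2-SVP to ωB97X-D/6-311+G(d,p)//B3LYP-D3(BJ)/def2-SVP, in electronic energy in the gas phase, raises the barrier, counted from the separated molecules, by 9.0 kcal/mol.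

How high, then, does the barrier stand at each level? The geometry's own level has a 3.7 kcal/mol barrier in electronic energy above the separated molecules at B3LYP-D3(BJ)/def2-SVP in the gas phase. The first of the single points gives a 9.0 kcal/mol barrier in electronic energy above the separated molecules at ωB97X-D/def2-SVP//B3LYP-D3(BJ)/def2-SVP in the gas phase. The second has an 18.4 kcal/mol barrier in electronic energy above the separated molecules at ωB97X-D/def2-TZVP//B3LYP-D3(BJ)/def2-SVP in the gas phase. The third gives a 12.7 kcal/mol barrier in electronic energy above the separated molecules at ωB97X-D/6-311+G(d,p)//B3LYP-D3(BJ)/def2-SVP in the gas phase.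

What separates the two sides of the step, level by level? Taking the levels in the same order, the geometry's own level has a reaction energy of -70.9 kcal/mol in electronic energy between the separate, relaxed molecules of the two sides at B3LYP-D3(BJ)/def2-SVP in the gas phase. The first single point gives a reaction energy of -75.1 kcal/mol in electronic energy between the separate, relaxed molecules of the two sides at ωB97X-D/def2-SVP//B3LYP-D3(BJ)/def2-SVP in the gas phase. The second has a reaction energy of -56.0 kcal/mol in electronic energy between the separate, relaxed molecules of the two sides at ωB97X-D/def2-TZVP//B3LYP-D3(BJ)/def2-SVP in the gas phase. The third gives a reaction energy of -65.5 kcal/mol in electronic energy between the separate, relaxed molecules of the two sides at ωB97X-D/6-311+G(d,p)//B3LYP-D3(BJ)/def2-SVP in the gas phase.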